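How high is the barrier of this step? Before you answer, look at the drawing.

`[Au+:4]<-1(<-[P:5](C(C)(C)C)(c2c(cccc2)-c2ccccc2)C(C)(C)C)<-[C:3](#[C:1]1C)c1cnc(Nc2ccc(Oc3ccc(C(=O)N)cc3)cc2)nc1[NH2:2]>>[Au:4](<-[P:5](C(C)(C)C)(c1c(-c2ccccc2)cccc1)C(C)(C)C)[C:3]1c2cnc(nc2[NH2+:2][C:1]=1C)Nc1ccc(cc1)Oc1ccc(cc1)C(N)=O`

OrbMol v2 (a neural network potential) gave the energies and structures.

What sits on the metal? The ligands of Au4 at the start include a biphenylyl di-tert-butylphosphine. Beside the phosphorus atom P5, Au4 holds the alkyne C3-C1 side-on through both of its carbons. C1 carries a methyl group, and C3 is bonded to a carbon of a pyrimidine ring. The ring carbon next to that one carries the amino group of N2. Between the two ring nitrogens, the pyrimidine carries an anilino nitrogen, and from there two benzene rings joined by an oxygen atom lead to a primary amide.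

What kind of step is this? What happens here is the attack of an ortho heteroatom on an aryl alkyne bound to gold.

Which atoms move? As the drawing has it, C1-N2 forms while Au4-C1 breaks. In the end structure you find a five-membered ring fused to the pyrimidine, holding C3, C1 and N2, with Au4 on C3 and the methyl group on C1. The drawing puts the positive charge on Au4 at the start and on N2 at the end. The complex bears a single positive charge in all, and no counterion was included.

How far apart are the atoms of the new bond? C1-N2 goes from 2.21 Å in the transition state to 1.52 Å in the second minimum. And does gold let go of C1? Au4-C1 is 2.28 Å in the first minimum, 2.79 Å at the transition state and 3.07 Å in the second minimum. Au4-C3 runs from 2.33 Å through 2.10 Å at the transition state to 2.06 Å. What happens to the alkyne? C3-C1 runs from 1.23 Å in the first minimum to 1.27 Å in the transition state and to 1.34 Å in the second minimum. In the first minimum the angle Au4-C3-C1 is 72°, at the saddle point 110°, in the second minimum 128°. And the phosphine? At the saddle point the angle P5-Au4-C3 is 175°, in the second minimum 178°.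

Now return to the opening question. OrbMol v2 aims to copy ωB97M-V/def2-TZVPD, and a small network taught at that level on like steps corrected the electronic energies. The electronic energies hold no zero-point energy. Barriers count from the starting form, in gas-phase electronic energy, save where noted. The step passes through a saddle point 27.9 kcal/mol above the start in electronic energy. A single starting conformer underlies the barrier. Your second answer is 26.1 kcal/mol as the free energy of activation at 298 K and one atmosphere (low modes treated after Grimme). The thermal terms stem from the potential without the correction.

Where does the step end? The second minimum sits 10.7 kcal/mol above the first in electronic energy. In free energy at 298 K the end lies at 12.1 kcal/mol against the start. What remains is a barrier that comes to 17.2 kcal/mol in electronic energy for the way back.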